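For `c1cncc([Se:4]c2cccnc2)c1.C[C:3](=[O:9])[O:8][OH:1]>>c1cncc([Se:4](c2cccnc2)=[O:1])c1.C[C:3]([OH:9])=[O:8]`, how high is the barrier at each level of theory when a single set of optimised structures serves them all?

Two bonds have to form, Se4-O1 and H1-O9, and two have to break, O1-H1 and O1-O8. In the peracid `C[C:3](=[O:9])[O:8][OH:1]`, O1 carries H1 and is bonded to O8; O8 is bonded to C3, and C3 carries O9 as its carbonyl oxygen. The other reactant, `c1cncc([Se:4]c2cccnc2)c1`, has Se4 bonded to two ring carbons, one in each of two six-membered rings that each hold one nitrogen. O1 ends on Se4 and H1 ends on O9. C3-O9 drops to a single bond and O8-C3 rises to a double bond, so the acid `CC(=O)O` leaves beside the selenoxide `O=[Se](c1cccnc1)c1cccnc1`. As drawn, from left to right, this step is an oxidation of a selenide to the selenoxide by a peracid.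

The saddle point and the minima on both sides were optimised at B3LYP-D3(BJ)/def2-SVP in the gas phase, and every further level is a single point on those structures. How high does the barrier stand at each level? What does the energy of the whole step come to? How far does each barrier lie from the one at the level of the structures themselves?

Read every energy as electronic energy at B3LYP-D3(BJ)/def2-SVP in the gas phase unless the sentence names something else, and every barrier as measured from the separated molecules. For the transfer of O1 to Se4, the calculation gives a 4.1 kcal/mol barrier at B3LYP-D3(BJ)/def2-SVP in the gas phase, in electronic energy, above the separated molecules. The first single point yields a 20.0 kcal/mol barrier at M06-2X/def2-TZVP//B3LYP-D3(BJ)/def2-SVP in the gas phase, in electronic energy, above the separated molecules. Next comes a 10.0 kcal/mol barrier at PBE0-D3(BJ)/def2-TZVP//B3LYP-D3(BJ)/def2-SVP in the gas phase, in electronic energy, above the separated molecules. The third single point brings a 16.3 kcal/mol barrier at ωB97X-D/def2-TZVP//B3LYP-D3(BJ)/def2-SVP in the gas phase, in electronic energy, above the separated molecules.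

Now the whole step, from the separate molecules on the left to those on the right. The optimised structures themselves come with a -24.2 kcal/mol reaction energy at B3LYP-D3(BJ)/def2-SVP in the gas phase, in electronic energy, between the separate, relaxed molecules of the two sides. The first single point returns a -28.7 kcal/mol reaction energy at M06-2X/def2-TZVP//B3LYP-D3(BJ)/def2-SVP in the gas phase, in electronic energy, between the separate, relaxed molecules of the two sides. The second brings a -29.2 kcal/mol reaction energy at PBE0-D3(BJ)/def2-TZVP//B3LYP-D3(BJ)/def2-SVP in the gas phase, in electronic energy, between the separate, relaxed molecules of the two sides. The third yields a -30.1 kcal/mol reaction energy at ωB97X-D/def2-TZVP//B3LYP-D3(BJ)/def2-SVP in the gas phase, in electronic energy, between the separate, relaxed molecules of the two sides.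

What remains is the distance of each barrier from the one at the level of the structures, in the same sequence of single points. For the first of them, from B3LYP-D3(BJ)/def2-SVP to M06-2X/def2-TZVP//B3LYP-D3(BJ)/def2-SVP the barrier, counted from the separated molecules, rises by 15.9 kcal/mol; both barriers are in electronic energy in the gas phase. For the second, from B3LYP-D3(BJ)/def2-SVP to PBE0-D3(BJ)/def2-TZVP//B3LYP-D3(BJ)/def2-SVP the barrier, counted from the separated molecules, rises by 5.9 kcal/mol; both barriers are in electronic energy in the gas phase. For the third, from B3LYP-D3(BJ)/def2-SVP to ωB97X-D/def2-TZVP//B3LYP-D3(BJ)/def2-SVP the barrier, counted from the separated molecules, rises by 12.2 kcal/mol; both barriers are in electronic energy in the gas phase.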